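Student: How high is the barrier when this aldehyde closes to a three-membered ketone, and how near did a forecast made from the drawings alone come?

Let us begin with what the forecaster could see, and what not. It had the two drawn structures, the reactant `C/[C:1](C[CH:6]=O)=[CH:4]/N` and the product `C[C:1]1([CH2:4]N)C[C:6]1=O`. It also had the list of bonds that change, the method and the medium. It had no energy, no distance and no bond order from the calculation.

The drawings themselves say a good deal. C6 is the aldehyde carbon and carries H6. C1 bears a methyl group and is joined to C6 through one methylene group. C4 bears the amino group and is drawn with a double bond to C1. In the product C6 is bonded directly to C1, so a three-membered ring is closed, made of C1, the methylene carbon and C6, with the carbonyl oxygen still on C6. H6 has moved to C4. In terms of bonds, C1-C6 forms, C4-H6 forms, C6-H6 breaks, and C1-C4 drops to a single bond. The reacting atoms C1, C4, H6 and C6 make a ring of four atoms at the transition state.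

Now the reasoning from these drawings. The forecaster reasoned that the amino group on C4 would push electron density into the double bond, so that C1 should attack the carbonyl carbon. It thought that C4 would then take up the hydrogen arriving from the formyl position with its electron pair. Against this the forecaster pictured a cost of geometry, since the hydrogen would have to cross a very small ring with both of its partial bonds bent away from their ideal directions. The forecaster judged that the small-ring ketone would lie above the reactant in energy, and it concluded that the transition state should therefore look like the product. From that look it expected a carbon-carbon bond already short at the saddle point and a hydrogen closer to C4 than to C6. A product-like saddle point with a four-centred hydrogen shift should, the forecaster argued, carry a high barrier.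

Now to the calculation, beginning with geometry. The new carbon-carbon contact is the place to start: the optimised saddle point has C1-C6 at 1.58 Å at the transition state, and for comparison C1-C6 at 1.47 Å at the product end of the path. On this distance, the blind forecast of 1.82 Å for C1-C6 at the transition state is 0.24 Å longer than the calculated value. The travelling hydrogen comes next. The saddle point shows C4-H6 at 1.56 Å and C6-H6 at 1.33 Å. The forecast of 1.32 Å for C4-H6 is 0.24 Å shorter than the calculated value.

Distances are one way of asking how far each bond has come; bond orders are the other. A word on terms: by bond order is meant the Wiberg bond order in the IAO basis, by charge the IAO charge. On that scale C1-C6 stands at 77% of its change in bond order at the transition state, while C4-H6 stands at 36% of its change in bond order. For the bond being given up, C6-H6 stands at 44% of its change in bond order. As for the sequence, along the path C1-C6 changes before C4-H6, and along the path C6-H6 lags behind C1-C6. The motion at the top of the path has a single imaginary frequency of 1131i cm-1, and of the stretching of the three forming and breaking bonds in the imaginary mode, C4-H6 makes up 64%. Averaging over the bonds, the three forming and breaking bonds have made 52% of their change in bond order on average at the transition state. Regarding where the saddle point lies between the two ends, the blind forecast that the transition state would be late does not hold: this is a central transition state.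

That leaves your question about the height. The convention comes before the energies: barriers are counted from the minimum at the reactant end of the path; unless something else is named they are given in electronic energy, in the gas phase, at B3LYP-D3(BJ)/def2-SVP. Between the two minima the calculation finds a reaction energy of 22.9 kcal/mol in electronic energy between the minima at the two ends of the path at B3LYP-D3(BJ)/def2-SVP in the gas phase. The climb to the saddle point comes out as a barrier in electronic energy above the minimum at the reactant end of the path at B3LYP-D3(BJ)/def2-SVP in the gas phase that comes to 70.4 kcal/mol. Set against that number, the blind forecast of 54.0 kcal/mol for the barrier in electronic energy above the minimum at the reactant end of the path at B3LYP-D3(BJ)/def2-SVP in the gas phase lies 16.4 kcal/mol under the calculated value.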